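I start with what the forecaster could see. It had the two drawn structures, the list of bonds that change, the method and the medium. It had no energy, no length, no bond order. I keep that line sharp before I go on.

The reactant is `[H]/N=[C:1]([C:5](N)=O)\[C:6](N)=[CH:7]/C`. The product is `C[CH:7]([C:5](N)=O)[C:6](N)=[C:1]=N`. I read the atoms off. C5 is the carbon of the carboxamide group. C1 is the imine carbon. C6 carries an amino group and sits between C1 and C7. C7 is the alkene end that bears the methyl group.

Now the bonds. C5-C1 breaks. C5-C7 forms. So the carboxamide group leaves one end of the three-carbon unit and arrives at the other end. In the drawing, C1-C6 rises to a double bond. C6-C7 drops to a single bond. C1 ends as the middle carbon of a cumulated unit with nitrogen. C7 ends saturated. The reacting atoms C5, C1, C6 and C7 close a ring of four atoms at the saddle point. That much anyone can read.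

Next, the forecaster's reasoning. The forecaster reasoned that a thermal shift of a carbon group across three carbons should be intrinsically difficult. It thought that a one-step path on a single side would lack a favourable orbital match. The forecaster argued that the carbonyl group on C5 and the amino group on C6 could ease the shift somewhat. It therefore expected a high barrier all the same. The forecaster judged that trading the conjugated reactant for a cumulated product with a saturated carbon should cost energy. From that it concluded that the product would lie uphill, and that the transition state should be late. It pictured the old bond as more stretched than the new bond would be made. The forming bond was expected to be a little longer than the breaking one.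

Now the calculation. I take geometry before anything else, and I take the new bond. The reference is C5-C7 at 1.54 Å at the product end of the path. The optimised saddle point has C5-C7 at 1.80 Å at the transition state. On that distance, the forecast of 2.20 Å for C5-C7 is 0.40 Å longer than the calculated value.

I move to the old bond. It begins as C5-C1 at 1.54 Å at the reactant end of the path. The saddle point shows C5-C1 at 1.81 Å at the transition state. The forecast of 2.10 Å for C5-C1 is 0.29 Å longer than the calculated value.

I set the two lengths side by side: C5-C7 at the transition state, 1.80 Å, and C5-C1, 1.81 Å, are about the same.

Lengths alone do not tell me how far each bond has changed. I need bond orders, and I fix their meaning: the charges are IAO charges and the bond orders are of Wiberg's kind, in the IAO basis, at B3LYP-D3(BJ)/def2-SVP. The migrating carbon is tied to both ends, by C5-C7 with a bond order of 0.61 at the transition state and C5-C1 with a bond order of 0.54. The backbone of the three-carbon unit shows C1-C6 with a bond order of 1.09 and C6-C7 with a bond order of 1.10. In terms of progress, C5-C7 has covered 65% of the way to its product bond order. For its partner, C5-C1 has covered 42% of the way to its product bond order. By this measure the new bond leads, so the forecaster's guess that the old bond would be further along does not hold. I note also a synchronicity of 0.79 at the transition state. And on average the two forming and breaking bonds stand at 54% of their change in bond order at the transition state. Where the saddle point sits on the path: the blind forecast that the transition state would be late does not hold: this is a central transition state.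

What about the shape of the path? Here the path has a single stage.

What remains is the height. I state the convention once: energies are given in electronic energy at ωB97M-V/def2-TZVP//B3LYP-D3(BJ)/def2-SVP in the gas phase, unless something else is named, and a barrier is counted from the minimum at the reactant end of the path. I look at the two ends, and the computed structures yield a reaction energy in electronic energy between the minima at the two ends of the path at ωB97M-V/def2-TZVP//B3LYP-D3(BJ)/def2-SVP in the gas phase that comes to 15.0 kcal/mol. Then the climb. The geometry method itself has a barrier of 85.8 kcal/mol in electronic energy above the minimum at the reactant end of the path at B3LYP-D3(BJ)/def2-SVP in the gas phase. A second functional on the same structures returns a barrier of 82.5 kcal/mol in electronic energy above the minimum at the reactant end of the path at M06-2X/def2-TZVP//B3LYP-D3(BJ)/def2-SVP in the gas phase. The reference method delivers a barrier of 82.5 kcal/mol in electronic energy above the minimum at the reactant end of the path at ωB97M-V/def2-TZVP//B3LYP-D3(BJ)/def2-SVP in the gas phase. Against this number, the blind forecast of 40.0 kcal/mol for the barrier in electronic energy above the minimum at the reactant end of the path at ωB97M-V/def2-TZVP//B3LYP-D3(BJ)/def2-SVP in the gas phase lies 42.5 kcal/mol under the calculated value.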